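A forecaster working from the structures alone sees the drawn reaction `c12c(=O)[nH]c(nc1n([c:4]([Cl:1])n2)COCCO)N.C1CC[NH:3]C1>>[NH+:3]1([c:4]2nc3c(n2COCCO)nc(N)[nH]c3=O)CCCC1.[Cl-:1]` and the two bonds that change, and sees no number of the calculation. What happens here is an attack by a neutral amine at a chlorine-bearing heteroaryl carbon. The substrate joins a six-membered ring to a five-membered ring, and the latter carries the chlorine. C4 sits between two ring nitrogens and bears Cl1. One of those nitrogens carries the side chain with its terminal hydroxyl group. The pyrrolidine is a saturated ring, and its N3 bears one hydrogen. C4-N3 forms and C4-Cl1 breaks. In the drawn products N3 has a formal positive charge and keeps its hydrogen, while Cl1 appears as chloride.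

The forecaster reasoned that the ring nitrogens beside C4 should activate that carbon. It expected the exocyclic amino group, the lactam nitrogen and the alkylated ring nitrogen to donate into the bicyclic system, and it judged the substrate a poor electrophile. The forecaster argued that the charged product should lie strongly uphill unless it collapsed to a tight ion pair. It concluded that the transition state should be late. It expected C4-N3 to be largely formed there. It expected C4-Cl1 to be clearly stretched from its length in the reactant. The forecaster assumed an electronic cost for the barrier. It reasoned that joining two molecules would add a further cost in free energy.

Coordinates and energies rest on OrbMol v2, a neural network potential. Barriers count from the isolated molecules, as gas-phase free energy (low modes treated after Grimme, at 298 K and 1 atm), unless said otherwise. This step carries a 31.0 kcal/mol barrier. The blind forecast of 40.0 kcal/mol for the barrier lies 9.0 kcal/mol over the calculated value. Charges and Wiberg bond orders stem from GFN2-xTB. As for the flow of charge between the partners, the pyrrolidine has given up charge at the saddle point, and the substrate has taken up charge at the saddle point. The new bond comes out with C4-N3 measuring 1.43 Å at the product end. The same bond shows C4-N3 with a bond order of 0.54 at the transition state and C4-N3 measuring 1.76 Å at the saddle. The guess of 1.60 Å for C4-N3 is 0.16 Å shorter than the calculated value. On the chlorine side one finds C4-Cl1 measuring 1.71 Å at the start of the path. The saddle point then has C4-Cl1 with a bond order of 0.77 at the saddle and C4-Cl1 measuring 1.90 Å at the saddle point. The forecast of 2.30 Å for C4-Cl1 is 0.40 Å longer than the calculated value. The path started from a single initial conformer. The potential was trained to match ωB97M-V/def2-TZVPD. To agree with DFT on similar steps, the energy of the saddle point was lowered by three tenths of a kcal/mol.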